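Bonds to keep straight in `O=[C:8]([CH:7]=[N+:2]=[N-:1])[CH2:4]c1ccncc1>>[N:1]#[N:2].O=[C:8]=[CH:7][CH2:4]c1ccncc1`: C4-C7 has to form, C4-C8 has to break, and C7-N2 has to break. The step drawn here, read from left to right, is a Wolff rearrangement.

Now the account, atom by atom. On the left stands `[N-:1]=[N+:2]=[CH:7][C:8](=O)[CH2:4]c1ccncc1`, a diazo ketone. Its chain reads, from the nitrogen end: N1, N2, C7, C8, C4, then the ring. N1 carries the formal minus charge and N2 the formal plus charge. N2-N1 is drawn as a double bond, and N2 is joined to C7 by a double bond as well. C7 bears one hydrogen, and its other neighbour is C8. C8 is the carbonyl carbon: it bears the oxygen, and its two carbon neighbours are C7 and C4. C4 is a methylene carbon with two hydrogens, and its remaining bond goes to a pyridine ring. That ring is six-membered, has one ring nitrogen, and is attached through the ring carbon opposite that nitrogen. It carries no further substituent.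

On the right stand two molecules. `[N:1]#[N:2]` is dinitrogen, built from N1 and N2, neutral as drawn. `O=[C:8]=[CH:7][CH2:4]c1ccncc1` is a ketene: C8 is double-bonded to the oxygen and to C7, C7 bears its hydrogen and C4, and C4 is still the methylene carrying the pyridine ring.

Walking through the change: C4 moves with its two hydrogens and the ring from C8 to the neighbouring carbon, C7. The new bond is C4-C7, and C4-C8 is lost. C7-N2 breaks, which releases N1 and N2 as a separate molecule. C8-C7 rises to a double bond. N2-N1 rises to a triple bond. The oxygen stays on C8 on both sides, and the hydrogen stays on C7. The formal charges of the diazo group are gone from both products.

The count for the step as drawn: one bond forms, two bonds break, and two more change only in order. C7 trades its nitrogen for the methylene carbon, and C8 trades that carbon for a second bond to C7. The reacting atoms therefore sit between a carbonyl oxygen on one side, a diazo group on the other, and a ring-bearing methylene carbon as the group that moves.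

Energies are electronic, at B3LYP-D3(BJ)/def2-SVP in the gas phase, counted from the minimum at the reactant end of the path; how far a bond has come means the share made of its change in Wiberg bond order between the path's two ends. The barrier comes to 43.6 kcal/mol, the reaction energy to -22.6 kcal/mol. The saddle point has C4-C7 at 2.23 Å (bond order 0.17), C4-C8 at 1.62 Å (bond order 0.76) and C7-N2 at 2.15 Å (bond order 0.24). 40%: so far, on the mean, the three forming and breaking bonds have come at the saddle point; over 90 steps of the class, computed alike, the median is 40%, and the middle eight tenths run from 39% to 41%: this step lies at that median. Cut in two at their median reaction energy, -23.2 kcal/mol, these steps part so: the more downhill half has its saddle points at a median of 40%, the other half at 40%: in this class the two halves do not part clearly; this step is of the less downhill half. Its class beside two others computed alike, in the order of their median reaction energies; each gives that median and the median of how far the bonds have come at the saddle points: a 1,3-dipolar cycloaddition of an azomethine ylide to an alkene, 258 steps: -43.0 kcal/mol, 27%; this step's class, 90 steps: -23.2 kcal/mol, 40%; a [1,7]-sigmatropic hydrogen shift, 67 steps: -3.7 kcal/mol, 49%. On the same geometries the more reliable ωB97M-V/def2-TZVP gives this step a barrier of 34.0 kcal/mol. For steps of this kind ωB97M-V/def2-TZVP puts the reaction energy about 10 kcal/mol lower than B3LYP-D3(BJ)/def2-SVP does, which would make it about -33 kcal/mol for this step. At ωB97M-V/def2-TZVP the median reaction energy for this step's class would be about -33 kcal/mol in place of -23.2 kcal/mol. At ωB97M-V/def2-TZVP the median reaction energy for the 1,3-dipolar cycloaddition of an azomethine ylide to an alkene would be about -52 kcal/mol in place of -43.0 kcal/mol.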